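Notes to self on the allenyl oxirane ring expansion. The forecaster could see the two drawn structures, the list of bonds that change, the level and the medium. It could see no number of the calculation: no energy, no length, no bond order.

What the drawings show. The reactant is `C=[C:3]=[CH:4][C@@H:5]1O[C@H:2]1O`, a three-membered ring made of C5, an oxygen and C2. C2 carries a hydroxyl group, and C5 carries the allene through C4. The product is `C=[C:3]1[CH:4]=[CH:5]O[C@H:2]1O`, a five-membered ring holding C3, C4, C5, the oxygen and C2, with a methylene group outside the ring on C3. Between the two pictures C2-C5 breaks and C2-C3 forms. The C3-C4 bond drops to a single bond, and the C5-C4 bond rises to a double bond. The oxygen is bonded to both C2 and C5 on both sides. The reacting atoms C2, C3, C4 and C5 make a ring of four at the transition state.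

Now the forecast. The forecaster reasoned that C2 could take on cationic character as its bond to C5 stretched, since two oxygen atoms sit on it. It thought that the matching negative charge on C5 would spread over C4 to C3. The forecaster argued that this polar character should bring the barrier below the cost of a plain homolytic opening of the small ring. It expected a single transition state. It expected the old bond to be stretched but not gone, and it expected the new contact to be long. The forecaster judged each of the two bonds to be roughly equally along in its change, so it expected a central transition state.

Then the calculation, geometry first. The saddle point shows lengths of 1.93 Å for C2-C5 and 2.45 Å for C2-C3 at the transition state. For what comes next I need definitions: the bond orders are of Wiberg's kind, in the IAO basis and the charges are IAO charges, at B3LYP-D3(BJ)/def2-SVP on the data set's geometries. The calculation gives C2-C5 with a bond order of 0.51 at the transition state and C2-C3 with a bond order of 0.25. Beside these it gives C3-C4 with a bond order of 1.66 and C5-C4 with a bond order of 1.27. On how much of its change each has made: C2-C5 has made 48% of its change in bond order, and C2-C3 has made 26% of its change in bond order. By this measure the two bonds are less evenly advanced than the forecaster judged, with the breaking bond ahead. Averaged, the two forming and breaking bonds have made 37% of their change in bond order on average. The charges speak to the polar idea: the calculation gives C2 with a charge of 0.21 e, C5 with a charge of 0.04 e and C3 with a charge of 0.01 e.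

Energies need a convention: unless something else is named, an energy here is an electronic energy at B3LYP-D3/TZVP in the gas phase, and a barrier is counted from the reactant as the data set optimised it on its own. Bond orders and charges are ours, at B3LYP-D3(BJ)/def2-SVP on the geometries of the RGD1 data set; the energies are that set's own, at B3LYP-D3/TZVP; the set assigned the saddle point to this reaction with a trained classifier, and it reports no path followed from it at a DFT level. The data set lists this step in the opposite direction: the side told here as the reactant is the one that it lists as the product, and the barrier told here is counted from the data set's own energies of the saddle point and of that side. For the step as written above the calculation gives a 61.2 kcal/mol barrier in electronic energy at B3LYP-D3/TZVP in the gas phase (above the reactant as the data set optimised it on its own). Between the two sides it gives a reaction energy of -35.7 kcal/mol in electronic energy at B3LYP-D3/TZVP in the gas phase (between the molecules of the two sides, each as the data set optimised it on its own). For the way back it gives a reverse barrier in electronic energy at B3LYP-D3/TZVP in the gas phase (above the product as the data set optimised it on its own) that comes to 96.9 kcal/mol.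

Verdicts, item by item. On the breaking bond: the blind forecast of 2.10 Å for C2-C5 at the transition state came out 0.17 Å too long. On the forming bond: the forecast of 2.25 Å for C2-C3 came out 0.20 Å too short. On the position of the saddle point: the blind forecast that the transition state would be central does not hold: the saddle point is early. On the height: the blind forecast of 31.0 kcal/mol for the barrier in electronic energy at B3LYP-D3/TZVP in the gas phase (above the reactant as the data set optimised it on its own) came out 30.2 kcal/mol too low.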